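`O=[C:2]=[CH:6]Cl.FC(F)(F)c1cccc([CH:8]=[O:3])c1>>O=[C:2]1[C@H:6](Cl)[C@@H:8](c2cccc(C(F)(F)F)c2)[O:3]1`

`O=[C:2]=[CH:6]Cl.CCC[CH:8]=[O:3]>>CCC[C@@H:8]1[C@@H:6](Cl)[C:2](=O)[O:3]1`

The two reactions drawn here belong to one class: read from left to right, each is a [2+2] cycloaddition of a ketene with a carbonyl compound to a beta-lactone.

One group separates the two reactions, and it stands on the aldehyde carbon, C8. In the 3-(trifluoromethyl)phenyl member, C8 carries a benzene ring, joined through one ring carbon, with a trifluoromethyl group at the meta position of that ring. In the propyl member, C8 carries an unbranched chain of three carbons. The rest of the drawing is common to both. The ketene in each is chloroketene: C6 bears a chlorine and a hydrogen and is doubly bonded to C2, which is also doubly bonded to the terminal oxygen. The aldehyde contributes C8, which also bears a hydrogen, and its carbonyl oxygen, O3.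

Two bonds form in both reactions. C6-C8 joins the chlorine-bearing carbon of the ketene to the aldehyde carbon, and C2-O3 joins the central carbon of the ketene to the aldehyde oxygen. C6-C2 drops to a single bond, and C8-O3 drops to a single bond. The changed group is bonded directly to a reacting atom, C8, one end of the new bond C6-C8.

Each product contains a four-membered cyclic ester. Its ring runs from C2 through C6, C8 and O3 back to C2. C2 retains the terminal oxygen as a carbonyl group, and C6 retains the chlorine.

For either member a barrier is the height above the separated molecules; a gap is called only where it is larger than 1.0 kcal/mol; all barriers here are electronic energies in the gas phase; the geometries come from B3LYP-D3(BJ)/def2-SVP for both levels.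

For the 3-(trifluoromethyl)phenyl member the barrier at B3LYP-D3(BJ)/def2-SVP is 9.8 kcal/mol, for the propyl member it is 12.9 kcal/mol: the 3-(trifluoromethyl)phenyl member has the lower barrier, by 3.1 kcal/mol.

At ωB97M-V/def2-TZVP the barrier is 16.4 kcal/mol for the 3-(trifluoromethyl)phenyl member and 17.2 kcal/mol for the propyl member, a gap of 0.8 kcal/mol: too close to call.

Between B3LYP-D3(BJ)/def2-SVP and ωB97M-V/def2-TZVP the two barriers move by +6.6 kcal/mol (the 3-(trifluoromethyl)phenyl member) and +4.3 kcal/mol (the propyl member); the gap, the propyl member's barrier less the 3-(trifluoromethyl)phenyl member's, goes from +3.1 kcal/mol to +0.8 kcal/mol: a move of 2.3 kcal/mol.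

Among 461 counted pairs that 357 reactions of the class form, barriers move by 4.7 kcal/mol in the median, gaps by 0.7 kcal/mol, each taken without its sign; in eight of ten pairs the gap moves by 1.5 kcal/mol at most; among the 338 pairs with a called gap at B3LYP-D3(BJ)/def2-SVP the order is the same at ωB97M-V/def2-TZVP for 306, the other way round for 4 and too close to call for 28; this pair is one of those counted.

Should a further pair of this class come up, the estimate of the gap at ωB97M-V/def2-TZVP is the gap at B3LYP-D3(BJ)/def2-SVP, to within 1.5 kcal/mol in eight cases of ten; the barriers themselves move at least twice as far: 4.7 kcal/mol in the median against 0.7 kcal/mol; how true either level is lies outside these numbers.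

The gap of this pair moves by 2.3 kcal/mol, which lies beyond the 1.5 kcal/mol that covers eight cases of ten; and the order that is called at B3LYP-D3(BJ)/def2-SVP cannot be called at ωB97M-V/def2-TZVP.

How often such an estimate holds was counted on some computed cases of the class; for further cases it may hold less often.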